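Student: When one saddle point can be quoted as several numbers, what is "the barrier" of this step?

Tutor: Start from the drawing, `C[CH:3]=[N+:6]=[N-:9].C1COC([C:2]#[N:4])O1>>C[C@@H:3]1[N:6]=[N:9][N:4]=[C:2]1C1OCCO1`. Two bonds form, C3-C2 and N9-N4. C3-N6 drops to a single bond, and the triple bond C2-N4 drops to a double bond. The product carries a five-membered ring of C3, N6, N9, N4 and C2, with the methyl group on C3 and the ring with two oxygen atoms on C2. The step drawn here, read from left to right, is a 1,3-dipolar cycloaddition of a diazo compound to a nitrile.

How high is the saddle point between these two ends, in which kind of energy, and counted from where? Those choices have to be fixed before any number means something: the level is ωB97M-V/def2-TZVP//B3LYP-D3(BJ)/def2-SVP in the gas phase and the energies are given in electronic energy, unless something else is named; a barrier is counted from the separated molecules. On that convention the saddle point has a barrier in electronic energy above the separated molecules at ωB97M-V/def2-TZVP//B3LYP-D3(BJ)/def2-SVP in the gas phase that comes to 14.5 kcal/mol.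

Now go through the kinds of energy, one at a time, starting from that bare electronic value. Next comes a barrier in electronic energy with zero-point energy above the separated molecules at ωB97M-V/def2-TZVP//B3LYP-D3(BJ)/def2-SVP in the gas phase that comes to 16.0 kcal/mol. Enthalpy is the next rung, with a barrier in enthalpy above the separated molecules at ωB97M-V/def2-TZVP//B3LYP-D3(BJ)/def2-SVP in the gas phase that comes to 15.2 kcal/mol. Free energy is the rung after it, with a barrier in free energy (harmonic, 1 atm) above the separated molecules at ωB97M-V/def2-TZVP//B3LYP-D3(BJ)/def2-SVP in the gas phase that comes to 28.5 kcal/mol.

The treatment of low modes after Grimme gives each vibration an entropy between that of a harmonic oscillator and that of a free rotor, closer to the rotor the softer the vibration, while zero-point energy and enthalpy stay harmonic. Under that treatment the calculation arrives at a barrier in free energy (low modes after Grimme, 1 atm) above the separated molecules at ωB97M-V/def2-TZVP//B3LYP-D3(BJ)/def2-SVP in the gas phase that comes to 29.1 kcal/mol. The standard state is the remaining choice, and the harmonic treatment there shows a barrier in free energy (harmonic, 1 M) above the separated molecules at ωB97M-V/def2-TZVP//B3LYP-D3(BJ)/def2-SVP in the gas phase that comes to 26.6 kcal/mol. The low modes after Grimme at that same standard state show a barrier in free energy (low modes after Grimme, 1 M) above the separated molecules at ωB97M-V/def2-TZVP//B3LYP-D3(BJ)/def2-SVP in the gas phase that comes to 27.2 kcal/mol.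

Then the zero. Up to now every barrier has started from the separated molecules. The two partners also form a complex, which is a starting point of its own. Counted from it, the calculation shows a barrier in electronic energy above the complex of the two partners at ωB97M-V/def2-TZVP//B3LYP-D3(BJ)/def2-SVP in the gas phase that comes to 19.0 kcal/mol. The same complex, in free energy, gives a barrier in free energy (harmonic, 1 M) above the complex of the two partners at ωB97M-V/def2-TZVP//B3LYP-D3(BJ)/def2-SVP in the gas phase that comes to 23.2 kcal/mol. Counted from the complex of the two partners the barrier in electronic energy at B3LYP-D3(BJ)/def2-SVP in the gas phase is 6.5 kcal/mol higher than counted from the separated molecules. Keep basis-set superposition in mind: with a double-zeta basis, partners that sit close use each other's basis functions, so the complex and the saddle point both come out a few kcal/mol too low relative to the separated molecules.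

Where does the step lead? The path ends with a reaction energy in electronic energy between the minima at the two ends of the path at ωB97M-V/def2-TZVP//B3LYP-D3(BJ)/def2-SVP in the gas phase that comes to -15.6 kcal/mol. The same path also shows a reaction energy in electronic energy between the minima at the two ends of the path at B3LYP-D3(BJ)/def2-SVP in the gas phase that comes to -10.0 kcal/mol.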